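The step to be read is `CC(C)[O:7][C:8]1(CC(=O)C(F)(F)F)[N:3]=[N:4]1>>CC(C)[O:7][C:8]CC(=O)C(F)(F)F.[N:3]#[N:4]`. The reacting atoms are C8, N3 and N4, and C8 bears two groups besides the two nitrogen atoms: an isopropoxy group, attached through O7, and a methylene carbon that leads on to a ketone carbonyl carrying a trifluoromethyl group. The step drawn here, read from left to right, is a loss of dinitrogen from a diazirine to a carbene. On the left stands one molecule, `CC(C)[O:7][C:8]1(CC(=O)C(F)(F)F)[N:3]=[N:4]1`, with a three-membered ring of one carbon and two nitrogen atoms. N3 and N4 are joined to each other by a double bond and to C8 by single bonds, and neither bears any further group. No atom on either side of the step carries a formal charge as drawn. On the right stand two molecules. Two bonds break, C8-N3 and C8-N4, and no bond forms between atoms that were apart. Both broken bonds end at C8, and their other ends, N3 and N4, are the two atoms of dinitrogen, `[N:3]#[N:4]`, in which N3-N4 is drawn as a triple bond. The other molecule is the carbene, `CC(C)[O:7][C:8]CC(=O)C(F)(F)F`, in which C8 is drawn with two bonds in place of the four it has in the reactant. Each reaction energy is the difference between the separate, relaxed molecules of the two sides: what the product side has, less what the reactant side has; the class is one in which one molecule becomes two; geometries, harmonic frequencies and energies are all computed at B3LYP-D3(BJ)/def2-SVP in the gas phase; free energies are for ideal gases at 298.15 K, each species at 1 atm; the entropy term of a correction is minus that temperature times the change of entropy, so a loss of entropy gives it a plus sign. A correction of -12.3 kcal/mol leads from this step's reaction energy of 4.6 kcal/mol in electronic energy to -7.7 kcal/mol in free energy. -9.9 kcal/mol is the entropy term by itself: splitting one molecule into two trades vibration for translation and rotation; what is left of the correction, -2.4 kcal/mol, is zero-point energy and thermal enthalpy. Across all classes, over 8,900 computed steps in which one molecule becomes two (none larger than 27 non-hydrogen atoms), the median correction is -15.2 kcal/mol, four in five from -17.1 kcal/mol to -13.4 kcal/mol; for a step whose class is not counted, that gives the rule by the count of molecules: electronic reaction energy less 15.2 kcal/mol, margin 1.9 kcal/mol. That margin comes from the steps counted, most of which lose a small molecule, and does not hold for every class: many steps that split a molecule take off about 18 kcal/mol. Narrowed to this class (106 counted steps) the median correction is -14.2 kcal/mol and four in five fall between -14.8 kcal/mol and -13.1 kcal/mol; this step lies over that range. For a further step of the class: take 14.2 kcal/mol off its electronic reaction energy to obtain the one in free energy; margin 1.1 kcal/mol, the greatest distance from the median inside that range; at least four in five of the counted steps lie within it; neither margin says how accurate a reaction energy is at this level: each measures the spread of the correction. The rule by the count of molecules, worked on this step, gives -10.6 kcal/mol where the calculation has -7.7 kcal/mol: 2.9 kcal/mol apart, outside that rule's margin of 1.9 kcal/mol. With the class's median instead, 4.6 kcal/mol less 14.2 kcal/mol makes -9.6 kcal/mol, 1.9 kcal/mol away from the computed -7.7 kcal/mol, outside the class's margin of 1.1 kcal/mol; on this step the class's rule is the closer of the two.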